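`c1ccc(O[C@H:2]2[N:1]=[CH:6][CH2:3]2)cc1`

Start with what the drawing gives. C2 carries the phenoxy group, joined through its oxygen, and one hydrogen, and it is the stereocentre of the molecule. Its two neighbours in the ring are N1 and C3. C3 is a plain methylene carbon with two hydrogens. C6 stands between C3 and N1, carries one hydrogen and is joined to N1 by the ring's double bond. The phenoxy group is the one substituent on the ring.

The starting material, `C1=N[C@H](Oc2ccccc2)C1`, is a four-membered ring of three carbons and one nitrogen. With the atoms labelled, the whole change reads `c1ccc(O[C@H:2]2[N:1]=[CH:6][CH2:3]2)cc1>>c1ccc(O/[CH:2]=[N:1]\[CH:6]=[CH2:3])cc1`. Nothing is added or lost, so reactant and product are isomers.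

Now the bonds, taken around the ring. C3-C2 breaks, and the ring comes open. C3-C6 rises to a double bond. N1-C2 rises to a double bond. C6-N1 drops to a single bond. Four bonds of the ring are involved, and each of them changes in this one step.

The product, `[CH2:3]=[CH:6]/[N:1]=[CH:2]\Oc1ccccc1`, is an open chain of four heavy atoms with a double bond at each end of it. The phenoxy group is still on C2, which keeps its hydrogen and is now a flat double-bonded carbon, so the stereocentre is gone. N1 carries no substituent and stands between C2 and C6. C6 keeps its one hydrogen, and C3 is the methylene end of the chain with its two hydrogens. The double bond at C2 is drawn in the (Z) form, with the phenoxy group and C6 on the same side. The carbon-oxygen bond at C2 stays in place, and the benzene ring is the same at both ends of the reaction.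

As drawn, this reaction is a four-electron ring opening of a 1-azetine; a card of that class is counted over 44 such reactions that we have computed ourselves, each with a path that joins its two ends; all of them are computed here along the path that forms the new carbon-nitrogen double bond in the (Z) form, and start from a 1-azetine with a group at position 4, the saturated carbon on nitrogen. The level is ωB97M-V/def2-TZVP//B3LYP-D3(BJ)/def2-SVP in the gas phase, the energies are electronic, and a barrier counts from the minimum at the reactant end of the path. The card's median barrier is 39.2 kcal/mol, and eight of ten of its barriers lie between 35.7 kcal/mol and 42.9 kcal/mol. The card's test on itself: each member is left out in turn and given the median of the others; the mean absolute error is 1.9 kcal/mol, and 68% of the estimates lie within two kcal/mol. This reaction's own estimate, made without it, is 39.2 kcal/mol. Calculated, the barrier is 40.8 kcal/mol. Among the card's barriers this one lies inside the span that holds eight of ten. The estimate came out 1.6 kcal/mol too low, a miss about as large as the card's mean error of 1.9 kcal/mol. At the saddle point, for C3-C2 eight of ten of the card's reactions have 2.13 Å to 2.17 Å, the card estimates 2.16 Å, and the calculation gives 2.15 Å. As judged by how far its bonds have changed, the saddle point is central.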